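`c1ccc([CH2:3]/[CH:7]=[CH:6]\[CH:1]=[CH:5]/[CH:9]=[CH2:4])nc1>>c1ccc(/[CH:3]=[CH:7]/[CH:6]=[CH:1]\[CH:5]=[CH:9]/[CH3:4])nc1`

`C1CC([CH2:3]/[CH:7]=[CH:6]\[CH:1]=[CH:5]/[CH:9]=[CH2:4])C1>>C1CC(/[CH:3]=[CH:7]/[CH:6]=[CH:1]\[CH:5]=[CH:9]/[CH3:4])C1`

Read from left to right, both reactions drawn here are of one class: each is a [1,7]-sigmatropic hydrogen shift.

In the 2-pyridyl member and the cyclobutyl member alike, the reacting part is one open chain of seven carbons, running C3, C7, C6, C1, C5, C9, C4. Each reactant is a triene with its double bonds at C7-C6, C1-C5 and C9-C4. C4 is a methylene end, and C3 is a saturated carbon that carries H3, a second hydrogen and the group. At the two ends of the chain, H3-C3 breaks and H3-C4 forms. Along the chain, C3-C7 rises to a double bond, C7-C6 drops to a single bond, C6-C1 rises to a double bond, C1-C5 drops to a single bond, C5-C9 rises to a double bond and C9-C4 drops to a single bond. The one thing changed is the group on C3. The 2-pyridyl member has a pyridine ring there, joined through the ring carbon next to the ring nitrogen. The cyclobutyl member has a saturated ring of four carbons, joined through one of them. In both, the group stands directly on the atom that gives up H3. Each product is again a triene, with double bonds at C3-C7, C6-C1 and C5-C9, the group on a doubly bonded C3, and C4 a methyl end holding H3.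

At 1.0 kcal/mol or less a gap counts as too close to call; one set of geometries, from the gas phase, serves both media; the zero of both barriers is the reactant at its lowest located minimum; every barrier below is an electronic energy at B3LYP-D3(BJ)/def2-SVP. In the gas phase the calculation gives 17.2 kcal/mol for the 2-pyridyl member and 20.7 kcal/mol for the cyclobutyl member: the 2-pyridyl member has the lower barrier, by 3.5 kcal/mol. In a conductor-like polarizable continuum model of acetonitrile the barrier is 17.9 kcal/mol for the 2-pyridyl member and 21.3 kcal/mol for the cyclobutyl member; between the two lies a gap of 3.4 kcal/mol, the 2-pyridyl member being the lower. With the change of medium the 2-pyridyl member's barrier moves by +0.7 kcal/mol and the cyclobutyl member's by +0.6 kcal/mol; with its sign, as the cyclobutyl member's barrier less the 2-pyridyl member's, the gap reads +3.5 kcal/mol and then +3.4 kcal/mol: a move of 0.1 kcal/mol. Among 164 counted pairs that 66 reactions of the class form, a gap moves by 0.1 kcal/mol in the median where a barrier moves by 0.5 kcal/mol (sizes alone), and by 0.5 kcal/mol or less in eight pairs of ten; counted over the 102 pairs whose gap is called in the gas phase: the same order in the conductor-like model of acetonitrile in 95, the other order in none, too close to call in 7; this pair is one of those counted. Where a further pair of the class comes in, the gap in the gas phase stands for the gap in the conductor-like model of acetonitrile, give or take 0.5 kcal/mol in eight cases of ten; the barriers themselves move at least twice as far: 0.5 kcal/mol in the median against 0.1 kcal/mol; how true the continuum model is lies outside these numbers. The gap of this pair moves by 0.1 kcal/mol, which lies within the 0.5 kcal/mol that covers eight cases of ten; and the order stands: the lower barrier is the 2-pyridyl member's in the gas phase and in the conductor-like model of acetonitrile.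

How often such an estimate holds was counted on some computed cases of the class; for further cases it may hold less often.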